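Which bonds have to be made and broken in `C[c:10]1[n:7][cH:1][cH:6][n:4][n:5]1.O=[N+]([O-])/[CH:9]=[CH:2]/C(F)(F)F>>C[C@@:10]12[N:7]=[CH:1][C@@H:6]([N:4]=[N:5]1)[C@H:2](C(F)(F)F)[C@H:9]2[N+](=O)[O-]`? Two bonds form, C10-C9 and C6-C2, and none breaks outright. What happens to the others? They change order, and you can read all of that off the drawing.

Take the reactants one at a time. One is a six-membered ring of three nitrogens and three carbons, with N4 and N5 joined to each other, N7 between C10 and C1, and a methyl group on C10. The other is an alkene with a nitro group on C9 and a trifluoromethyl group on C2. Which ends meet? C10, bearing the methyl group, joins C9, the carbon with the nitro group. C6, bearing a hydrogen, joins C2, the carbon with the trifluoromethyl group.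

Where do C10 and C6 stand in the ring? Walk from C10 through N7 and C1 and you reach C6; walk the other way through N5 and N4 and you reach C6 again. The alkene carbons therefore span the ring, and the product is a bicycle with C10 and C6 as bridgeheads and three bridges of two atoms each: N7 and C1, N5 and N4, C9 and C2.

What does that do to the bonds? C9-C2 drops to a single bond. C10-N5 drops to a single bond, and C10-N7 drops to a single bond. At the other bridgehead, N4-C6 drops to a single bond, and C1-C6 drops to a single bond. N5-N4 rises to a double bond, and N7-C1 rises to a double bond. The product as drawn has four stereocentres: C10, C6, C9 and C2.

Now the energy: how high is the saddle point that leads from the two reactants to this bicycle?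

Energies are electronic, at B3LYP-D3(BJ)/def2-SVP; the barrier is counted from the complex of the two partners; each number in a solvent rests on single points at the gas-phase geometries and is set against the gas phase; 0.5 kcal/mol or less counts as about the same. The calculation gives a barrier of 22.1 kcal/mol in the gas phase. In acetonitrile the conductor-like model lowers the barrier by 0.3 kcal/mol and SMD raises it by 0.7 kcal/mol: the first counts as about the same as in the gas phase. In toluene the conductor-like model lowers the barrier by 0.2 kcal/mol and SMD raises it by 1.0 kcal/mol: the first counts as about the same as in the gas phase. In the conductor-like model the barrier comes out about the same in acetonitrile and in toluene: 0.1 kcal/mol apart. Charges are IAO charges. The labelled atoms, as drawn, are the ring atoms C10, N7, C1, C6, N4 and N5 and the alkene carbons C9 and C2; at them C10-C9 and C6-C2 form, C9-C2, C10-N5, C10-N7, N4-C6 and C1-C6 drop to single bonds, and N5-N4 and N7-C1 rise to double bonds. Signs aside, the labelled atoms bear about as much charge at the transition state as at the reactant end of the path. Of every 100 steps computed alike whose labelled atoms bear about as much charge, signs aside, at the transition state, acetonitrile in the conductor-like model lowers the barrier in 51, leaves it about the same in 33 and raises it in 16: this step is one of the 33 with about the same barrier; in SMD acetonitrile raises this step's barrier.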